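`O=Cc1ccc([C:9]#[N+:4][S-:5])cc1.Cl[C:6]#[CH:2]>>O=Cc1ccc(-[c:9]2[n:4][s:5][cH:2][c:6]2Cl)cc1`

`O=Cc1ccc([C:9]#[N+:4][S-:5])cc1.Br[C:6]#[CH:2]>>O=Cc1ccc(-[c:9]2[n:4][s:5][cH:2][c:6]2Br)cc1`

As drawn, from left to right, either reaction is a 1,3-dipolar cycloaddition of a nitrile sulfide to an alkyne.

The chloro member and the bromo member start from the same nitrile sulfide: a benzene ring with an aldehyde group on one carbon and, opposite it, the chain C9, N4, S5. C9 is triply bonded to N4, N4 carries the formal plus charge, and S5, at the end of the chain, carries the formal minus charge. The aldehyde group stays as drawn in the products. The partner is a two-carbon alkyne with a hydrogen on C2 and a halogen on C6. Two new bonds form in each reaction, C9-C6 and S5-C2, and no bond is drawn as breaking. C9-N4 and C6-C2, triple bonds in the reactants, are ring bonds in the products. The one group changed is the halogen on C6: chloro in the chloro member, bromo in the bromo member. It sits directly on a reacting atom, C6, one end of the new bond C9-C6, and next to C2, the carbon that bonds to sulfur. Each product is an isothiazole, a five-membered ring with sulfur and nitrogen side by side. Its atoms run C9, N4, S5, C2, C6, and the benzene ring stays on C9.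

A gap is called only where it is larger than 1.0 kcal/mol; one set of geometries, from B3LYP-D3(BJ)/def2-SVP, serves both kinds of energy, and the harmonic frequencies come from there too; both members' barriers are counted from the separated molecules; all barriers here come from one level, B3LYP-D3(BJ)/def2-SVP, in the gas phase; for the free energies every molecule counts as an ideal gas at 1 atm and 298.15 K; at the saddle point the two molecules move as one: of two molecules' translation and rotation only one molecule's is left, and the free energy counts that loss where the electronic energy does not.

In electronic energy one finds a barrier of 8.6 kcal/mol for the chloro member and of 7.8 kcal/mol for the bromo member; the gap, 0.8 kcal/mol, is too close to call.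

In free energy the barrier is 19.5 kcal/mol for the chloro member and 18.4 kcal/mol for the bromo member: the two lie 1.1 kcal/mol apart, and the bromo member has the lower barrier.

The chloro member's barrier moves by +10.9 kcal/mol from electronic energy to free energy, the bromo member's by +10.6 kcal/mol; the gap, the bromo member's barrier less the chloro member's, goes from -0.8 kcal/mol to -1.1 kcal/mol: a move of 0.3 kcal/mol.

For the 312 pairs counted in this class, which 247 reactions make up, 11.5 kcal/mol is the median size of a barrier's move and 0.4 kcal/mol that of a gap's; eight of ten gaps move by 1.0 kcal/mol or less; of the 99 pairs whose gap is called in electronic energy, the order is kept in free energy by 73, turned round by none and too close to call for 26; the count holds this pair too.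

As for a further pair of this class, the gap in electronic energy carries over to free energy as it is, within 1.0 kcal/mol in eight cases of ten; a single barrier is another matter: its median move, 11.5 kcal/mol, is at least twice the gap's, 0.4 kcal/mol; these numbers are on the change of the kind of energy alone, not on how true the harmonic treatment is.

With 0.3 kcal/mol, the move of this pair's gap lies within the 1.0 kcal/mol that eight of ten keep; the order of the two is too close to call in electronic energy and called in free energy, with the bromo member the lower.

How often such an estimate holds was counted on some computed cases of the class; for further cases it may hold less often.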